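`CO[C-:6]([CH:5]=[CH2:8])[N+:4]#[C:3]C>>CO[C:6]1=[CH:5][CH2:8][C:3](C)=[N:4]1`

`C[C:3]#[N+:4][C-:6](c1ccc(Cl)cc1)[CH:5]=[CH2:8]>>C[C:3]1=[N:4][C:6](c2ccc(Cl)cc2)=[CH:5][CH2:8]1`

The pair shown is made of two reactions of a single class: each time, from left to right as drawn, a 1,5-electrocyclisation of a C-vinyl nitrile ylide.

The methoxy member and the 4-chlorophenyl member share one chain of five atoms, C3, N4, C6, C5 and C8, with a methyl group on C3. On each left-hand side this chain is open: C3 is triply bonded to N4, which bears a formal positive charge; N4 is bonded to C6, which bears a formal negative charge; and C6 carries a vinyl group made up of C5 and C8. Each right-hand side is a neutral five-membered ring containing one nitrogen atom. The bond that the right-hand side has and the left-hand side has not is C3-C8, which closes the ring. C6-C5 rises to a double bond, C5-C8 drops to a single bond, and the triple bond at N4 is a double bond on the right-hand side; no bond breaks. The one group that is changed stands on C6: a methoxy group, bound through its oxygen, in the methoxy member, and a 4-chlorophenyl group, bound through a ring carbon, in the 4-chlorophenyl member. On both sides of each reaction the group sits on an atom whose bonds change, and N4 or C5 lies between C6 and each end of the new bond.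

What is compared throughout is the electronic reaction energy in the gas phase; the four numbers rest on the structures optimised at B3LYP-D3(BJ)/def2-SVP; which member has the lower, that is the more negative, reaction energy is said only for differences above 1.0 kcal/mol; either member's reaction energy is a difference between the reactant and the product, each at its lowest located minimum: right-hand side less left-hand side. Taken at B3LYP/def2-SVP, the reaction energy is -44.9 kcal/mol in the methoxy member's case and -42.8 kcal/mol in the 4-chlorophenyl member's, so that the methoxy member lies 2.1 kcal/mol lower. For the reaction energy at B3LYP-D3(BJ)/def2-SVP the calculation returns -45.8 kcal/mol for the methoxy member and -43.2 kcal/mol for the 4-chlorophenyl member; the methoxy member's reaction energy is the lower of the two, by 2.6 kcal/mol. Run the 4-chlorophenyl member's reaction forwards and the methoxy member's backwards, on paper: the energy of that exchange is the 4-chlorophenyl member's reaction energy less the methoxy member's. From B3LYP/def2-SVP to B3LYP-D3(BJ)/def2-SVP, -0.9 kcal/mol is the shift of the methoxy member's reaction energy and -0.4 kcal/mol that of the 4-chlorophenyl member's: the difference goes from +2.1 kcal/mol to +2.6 kcal/mol, a change of 0.5 kcal/mol. For 121 counted pairs from 108 reactions of the class, by size, reaction energies shift by 0.9 kcal/mol in the median and differences change by 0.5 kcal/mol; eight in ten differences change by no more than 0.9 kcal/mol; a lower member can be named at B3LYP/def2-SVP in 87 pairs: at B3LYP-D3(BJ)/def2-SVP the same member is lower in 78, the other in none, and the call is too close in 9; this pair is one of the pairs counted for the class. For a pair of the class that was not counted, the difference at B3LYP-D3(BJ)/def2-SVP can be put equal to the one at B3LYP/def2-SVP, a rule that is off by 0.9 kcal/mol or less eight times out of ten; the ranking is kept in 78 of 87 ranked pairs; for a single reaction energy the median shift is 0.9 kcal/mol: above a difference's 0.5 kcal/mol, yet under twice that; what is measured is the change of level, not the error of either level. For this pair the rule is off by 0.5 kcal/mol, a miss within the 0.9 kcal/mol that covers eight pairs in ten; the methoxy member stays the lower member, at B3LYP/def2-SVP and at B3LYP-D3(BJ)/def2-SVP.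

How often such an estimate holds was counted on some computed cases of the class; for further cases it may hold less often.

With the geometries unchanged, a better level, ωB97M-V/def2-TZVP, gives reaction energies of -54.4 kcal/mol for the methoxy member and -52.4 kcal/mol for the 4-chlorophenyl member.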